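`C[c:9]1[nH][c:6](N)[cH:2][cH:7]1`

The bonds at stake, C6-C9, C6-C2, C2-C7 and C9-C7, can be read straight off the drawn reaction, `C[c:9]1[nH][c:6](N)[cH:2][cH:7]1>>C[C@:9]12N[C@@:6]1(N)[CH:2]=[CH:7]2`. The steps of one class all share one pattern of changing bonds between the same elements; in this step a carbon-carbon bond forms, an aromatic carbon-carbon bond becomes a double bond, two aromatic carbon-carbon bonds become single bonds and two aromatic carbon-nitrogen bonds become single bonds; the members are steps that start from one molecule, taken from two public data sets and computed anew. The sorting looks at the changing bonds and at which of them share an atom, at nothing beyond in the molecule; the members hold up to 9 non-hydrogen atoms.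

The starting material is a pyrrole: a five-membered aromatic ring of four carbons and one nitrogen, and that nitrogen carries a hydrogen. The nitrogen stands between C6 and C9, the two carbons that have to link up. C9 carries a methyl group and C6 an amino group. The other two ring carbons, C2 and C7, carry one hydrogen each and are bonded to each other, with C2 attached to C6 and C7 attached to C9. In the step, C6-C9 forms across the ring. C6-C2 drops to a single bond, C9-C7 drops to a single bond, and C2-C7 rises to a double bond. The product is an isomer of the starting material, with two new rings sharing the C6-C9 bond: a three-membered ring of C6, C9 and the nitrogen, and a four-membered ring of C6, C2, C7 and C9 that holds the new double bond. C9 now bears the methyl group, the nitrogen, C6 and C7. C6 bears the amino group, the nitrogen, C9 and C2.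

Electronic energies in the gas phase, barriers from the minimum at the reactant end of the path; both levels on geometries from B3LYP-D3(BJ)/def2-SVP. 97.2 kcal/mol at B3LYP-D3(BJ)/def2-SVP, 95.3 kcal/mol at ωB97M-V/def2-TZVP: this step's barrier moves by -1.9 kcal/mol between the two. Among the 60 steps of its class computed alike the median move is -2.7 kcal/mol; between -3.5 kcal/mol and -1.8 kcal/mol lie eight of ten: this step lies inside that span. Take the barrier at B3LYP-D3(BJ)/def2-SVP of a next step computed alike and add the median of its class; the barrier at ωB97M-V/def2-TZVP should lie within 0.9 kcal/mol of that: it held in eight of ten or more of these steps. 1.9 kcal/mol is this step's miss with nothing added, 0.8 kcal/mol its miss with the median added (97.2 kcal/mol gives 94.5 kcal/mol, against 95.3 kcal/mol at ωB97M-V/def2-TZVP); the second is within the allowance. This step is itself among the 60 steps counted.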